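Which groups sit at the reacting atoms of this step, which bonds change, and what do two kinds of calculation give for its barrier?

Start with the groups, straight from the reaction as drawn: `CCC(=O)[C:2]#[N+:5][S-:8].COC(=O)[C:7]#[C:3]C(F)(F)F>>CCC(=O)[c:2]1[n:5][s:8][c:7](C(=O)OC)[c:3]1C(F)(F)F`. As drawn, from left to right, this step is a 1,3-dipolar cycloaddition of a nitrile sulfide to an alkyne. The nitrile sulfide `CCC(=O)[C:2]#[N+:5][S-:8]` offers a chain of three reacting atoms: C2, N5 and S8. C2 carries a propanoyl group, which places a ketone carbonyl directly next to this reacting carbon, with an ethyl group on the carbonyl carbon. C2 is triple-bonded to N5, which carries the formal positive charge, and S8, bonded to N5, carries the formal negative charge.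

The alkyne `COC(=O)[C:7]#[C:3]C(F)(F)F` has two reacting carbons, C3 and C7, joined by a triple bond. C7 carries a methyl ester group, attached through the ester's carbonyl carbon, and C3 carries a trifluoromethyl group. Neither alkyne carbon bears a hydrogen.

The two ends of the alkyne differ, and the drawn product tells which end goes where. Two bonds form in this step: C2-C3 and S8-C7. C2-N5 and C3-C7, each triple as drawn on the left, remain as bonds of the new ring, with their triple bonds gone. The nitrogen-sulfur bond stays in place.

The product `CCC(=O)[c:2]1[n:5][s:8][c:7](C(=O)OC)[c:3]1C(F)(F)F` is neutral as drawn and has a new five-membered ring of C2, N5, S8, C7 and C3. The propanoyl and trifluoromethyl groups now stand on neighbouring ring carbons, and the ester-bearing carbon is now bonded to sulfur.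

Counted from the separated molecules: electronic energies, gas phase, geometries from B3LYP-D3(BJ)/def2-SVP throughout. Between B3LYP-D3(BJ)/def2-SVP and ωB97M-V/def2-TZVP this step's barrier moves by +2.6 kcal/mol: from 2.7 kcal/mol to 5.3 kcal/mol. Over 322 steps of the class, computed alike, that change has a median of +3.9 kcal/mol; its middle eight tenths run from +3.2 kcal/mol to +5.2 kcal/mol: this step lies under the lower end of that span. In eight of ten or more of these steps the class's median, added to the barrier at B3LYP-D3(BJ)/def2-SVP, gave the barrier at ωB97M-V/def2-TZVP to within 1.3 kcal/mol: on a next step of the class computed alike allow for that much. For this step too the sum came within the allowance: 6.6 kcal/mol, 1.3 kcal/mol from its barrier at ωB97M-V/def2-TZVP; the allowance is the longer of the span's two sides, so a step beyond the span's nearer end can still lie within the allowance; without the median added the miss is 2.6 kcal/mol; this step is one of the 322 steps counted.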